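Own notes, for later: `[C@@H]1(O)[C@@H](CC[C@H]1OC(=O)/[CH:2]=[CH:8]/c1cc(c(cc1)O)O)O.[CH:6]1[CH:5]=[CH:4]C[CH:9]=1.C1CC(CCC1)NC(=S)Nc1cc(cc(c1)C(F)(F)F)C(F)(F)F>>[C@H:9]12C[C@H:4]([C@@H:8]([C@H:2]1C(O[C@H]1[C@@H]([C@@H](CC1)O)O)=O)c1cc(c(O)cc1)O)[CH:5]=[CH:6]2.N(c1cc(C(F)(F)F)cc(c1)C(F)(F)F)C(NC1CCCCC1)=S`. As a first thought the forecaster reasoned that the cyclopentadiene should supply four carbons and the alkene of the ester two. The forecaster assumed that the thiourea would bind the ester carbonyl oxygen through two nitrogen-bound hydrogens, and that this would make the alkene more electrophilic. Activation of the alkene was expected to be moderate. The forecaster argued that an ester would be a modest acceptor and that the dihydroxyphenyl ring on C8 would push density back into the double bond. It reasoned that the transition state would also cost some conjugation between that ring and the alkene. The barrier should therefore sit clearly above that of an unsubstituted acrylate, with the thiourea offsetting only part of the gap. The forecaster judged that association of the partners would hide little of the intrinsic barrier.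

For the geometry the forecaster reasoned that the ester would polarise the alkene and make C8 the electrophilic end, with the largest acceptor coefficient there. That should favour stronger bonding between C8 and C4 than between C2 and C9. The aryl group on C8 was expected to temper this difference, since it might hinder approach and might stabilise developing charge or radical character at C8. The forecaster concluded that the transition state would be moderately uneven, with C8-C4 the shorter of the forming bonds.

As drawn, the step is a Diels-Alder reaction of an unsaturated carbonyl compound with a thiourea beside it. Reading the drawing: C8-C4 and C2-C9 form, C2-C8 drops to a single bond, C4-C5 and C6-C9 drop to single bonds, and C5-C6 becomes a double bond. The thiourea stands unchanged on both sides.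

Now the energy. The neural network potential OrbMol v2 produced structures and energies. The potential imitates ωB97M-V/def2-TZVPD. A small network taught on similar steps at the potential's target DFT level corrected geometries and energies alike. Barriers count from the minimum at the start of the path, in gas-phase electronic energy; at the start of the path the molecules form one complex. For the step in hand, the calculation arrives at a barrier that comes to 18.7 kcal/mol. The blind guess of 21.0 kcal/mol for the barrier ended up 2.3 kcal/mol too high. The whole step comes with an energy of reaction of -18.3 kcal/mol from the first minimum to the last, where the products remain together as one complex. A single conformer and arrangement of the partners was followed, and a lower one may exist.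

On to the bonds. The Wiberg bond orders are those of GFN2-xTB. The alkene carbons at the transition state show a bond order of 1.39 for C2-C8 at the saddle. The ring of the cyclopentadiene has a bond order of 1.42 for C4-C5, a bond order of 1.42 for C5-C6 and a bond order of 1.46 for C6-C9. The new bonds there stand at a bond order of 0.38 for C8-C4 and a bond order of 0.28 for C2-C9. The product has a C8-C4 distance of 1.57 Å at the path's product end and C2-C9 measuring 1.57 Å at the product end of the path.

Back to the saddle point for the distances, one bond at a time. The optimised structure has C8-C4 of length 2.11 Å in the transition structure. The guess of 2.12 Å for C8-C4 came out 0.01 Å too long. The other new bond appears with C2-C9 measuring 2.26 Å at the saddle. The forecast of 2.34 Å for C2-C9 lay 0.08 Å too long. A hydrogen bond that is not drawn joins a hydrogen on nitrogen of the aryl cyclohexyl thiourea to a carbonyl oxygen at all three points. A hydrogen bond that is not drawn joins another hydrogen on nitrogen of the aryl cyclohexyl thiourea to a carbonyl oxygen at all three points. The carbonyl group on the alkene lies under the diene (endo), and the other approach is not told here.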